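How high is the barrier for moving this hydrogen along the chain, and how much does that number depend on the level of theory?

Start with the bonds to be made and broken in `C=C(c1cccc(C(F)(F)F)c1)/[CH:2]=[CH:4]\[CH:6]=[CH:9]/[CH3:8]>>C=C(c1cccc(C(F)(F)F)c1)[CH2:2]/[CH:4]=[CH:6]\[CH:9]=[CH2:8]`: H8-C2 forms and H8-C8 breaks. Everything else can be read off the drawing too. C8 is the methyl carbon at one end of the chain. C2 stands at the other end, joined to the carbon that bears the terminal methylene and the benzene ring with its trifluoromethyl group. Count the hydrogens: C8 carries three in the reactant and two in the product, while C2 carries one in the reactant and two in the product. The double bonds move as well. C8-C9 rises to a double bond, and so does C6-C4, while C9-C6 drops to a single bond, and so does C4-C2.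

The step drawn here, read from left to right, is a [1,5]-sigmatropic hydrogen shift.

The saddle point of this step and the minima on both sides were optimised at B3LYP-D3(BJ)/def2-SVP, and each other level here is a single point on those geometries. That leaves three questions for us. How high is the barrier at each level? What reaction energy does each level give? And how far does each single point stand from the geometry's own level?

We need the convention before any number: what follows is electronic energy at B3LYP-D3(BJ)/def2-SVP in the gas phase wherever nothing else is named, with each barrier counted from the reactant at its lowest located minimum. The calculation puts the step at a barrier of 38.0 kcal/mol in electronic energy above the reactant at its lowest located minimum at B3LYP-D3(BJ)/def2-SVP in the gas phase. The single points on those structures start with a barrier of 39.6 kcal/mol in electronic energy above the reactant at its lowest located minimum at M06-2X/6-31G(d)//B3LYP-D3(BJ)/def2-SVP in the gas phase. Next comes a barrier of 36.1 kcal/mol in electronic energy above the reactant at its lowest located minimum at PBE0-D3(BJ)/def2-SVP//B3LYP-D3(BJ)/def2-SVP in the gas phase. Then there is a barrier of 36.7 kcal/mol in electronic energy above the reactant at its lowest located minimum at PBE0-D3(BJ)/def2-TZVP//B3LYP-D3(BJ)/def2-SVP in the gas phase.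

Now take the two ends of the step, reactant against product. The geometry's own level gives a 4.2 kcal/mol reaction energy in electronic energy between the separate, relaxed molecules of the two sides at B3LYP-D3(BJ)/def2-SVP in the gas phase. The first single point yields a 3.5 kcal/mol reaction energy in electronic energy between the separate, relaxed molecules of the two sides at M06-2X/6-31G(d)//B3LYP-D3(BJ)/def2-SVP in the gas phase. The next one yields a 4.7 kcal/mol reaction energy in electronic energy between the separate, relaxed molecules of the two sides at PBE0-D3(BJ)/def2-SVP//B3LYP-D3(BJ)/def2-SVP in the gas phase. The last one yields a 4.5 kcal/mol reaction energy in electronic energy between the separate, relaxed molecules of the two sides at PBE0-D3(BJ)/def2-TZVP//B3LYP-D3(BJ)/def2-SVP in the gas phase.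

Finally, put each single point beside the geometry's own level, keeping the same order as before. Set against B3LYP-D3(BJ)/def2-SVP, M06-2X/6-31G(d)//B3LYP-D3(BJ)/def2-SVP raises the barrier, counted from the reactant at its lowest located minimum, by 1.6 kcal/mol, both in electronic energy in the gas phase. Next, set against B3LYP-D3(BJ)/def2-SVP, PBE0-D3(BJ)/def2-SVP//B3LYP-D3(BJ)/def2-SVP lowers the barrier, counted from the reactant at its lowest located minimum, by 1.9 kcal/mol, both in electronic energy in the gas phase. And last, set against B3LYP-D3(BJ)/def2-SVP, PBE0-D3(BJ)/def2-TZVP//B3LYP-D3(BJ)/def2-SVP lowers the barrier, counted from the reactant at its lowest located minimum, by 1.3 kcal/mol, both in electronic energy in the gas phase.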